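Where between its two ends does the saddle point of this step lie, and how high is it?

The step as drawn: `C[Si](C)(C)C[C:7](=[CH2:1])[CH2:8][N:3]=[N+:2]=[N-:9]>>C[Si](C)(C)C[C:7]([CH2:1][N:9]=[N+:2]=[N-:3])=[CH2:8]`.

As drawn, from left to right, this step is a [3,3]-sigmatropic shift of an allylic azide (Winstein rearrangement). The molecules on the two sides of this step are the same, though atoms have changed places: the step is degenerate.

Reading the labels off the left side. C7 is the central carbon of the allyl unit: it is double-bonded to the methylene end C1, single-bonded to the methylene C8, and it also carries a methylene that holds the trimethylsilyl group. C8 holds the azide through N3, and the chain runs on through N2 to the terminal nitrogen N9. Formal charges: plus on N2, minus on N9. On the right side the chain hangs from C1 through N9, and N3 is now the terminal nitrogen.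

What the drawing demands: N9-C1 forms and N3-C8 breaks. C8-C7 rises to a double bond and C7-C1 drops to a single bond. The silicon-bearing group stands on C7, so neither C1 nor C8 carries it. Both nitrogen-nitrogen links of the azide are drawn double on each side, so the drawing alone says nothing about them.

What needs settling? How long are N9-C1 and N3-C8 at the saddle point? How far has each moved in bond order? What do the remaining bonds look like there?

Distances to start with. The optimised transition state has N9-C1 at 2.07 Å and N3-C8 at 2.07 Å at the transition state. For scale, the two ends of the path offer N3-C8 measuring 1.48 Å at the reactant end of the path and N9-C1 measuring 1.48 Å at the product end of the path.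

Now the bond orders, and a note on terms: by bond order is meant the Wiberg bond order in the IAO basis, by charge the IAO charge, at B3LYP-D3(BJ)/def2-SVP. In the calculation, N9-C1 stands at 41% of its change in bond order at the transition state, and N3-C8 stands at 59% of its change in bond order. The two forming and breaking bonds have made 50% of their change in bond order on average.

The allyl frame at the saddle point has a C8-C7 bond order of 1.42 and a C7-C1 bond order of 1.42. The azide chain has an N2-N9 bond order of 1.88 and an N3-N2 bond order of 1.88.

Do the two carbon ends keep their charges on the way up? One end has C1 with a charge of -0.32 e at the reactant end of the path and C1 with a charge of -0.19 e at the transition state. The other has C8 with a charge of -0.13 e at the reactant end of the path and C8 with a charge of -0.19 e at the transition state.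

So where does the saddle point lie? The transition state is central, and the path runs in one stage.

Now the height. For energies, unless something else is named, barriers are counted from the reactant at its lowest located minimum and given in electronic energy, in the gas phase, at ωB97M-V/def2-TZVP//B3LYP-D3(BJ)/def2-SVP. The climb comes out as a barrier that comes to 27.7 kcal/mol in electronic energy above the reactant at its lowest located minimum at ωB97M-V/def2-TZVP//B3LYP-D3(BJ)/def2-SVP in the gas phase.

And where does the step end? The computed profile closes with a reaction energy of 0.0 kcal/mol in electronic energy between the reactant and the product, each at its lowest located minimum at ωB97M-V/def2-TZVP//B3LYP-D3(BJ)/def2-SVP in the gas phase.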